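Let us start with the drawing: `C[B@H-:1](c1ccc(Br)cc1)[N+:3](C)=[CH2:2]>>C[B:1](c1ccc(Br)cc1)[N:3](C)[CH3:2]`. B1 carries a methyl group, a para-bromophenyl ring, H1 and N3, and it bears the negative formal charge. N3 carries a second methyl group and the double bond to C2, and it bears the positive formal charge. C2 is a methylene end, with two hydrogens of its own. The step drawn here, read from left to right, is a hydride shift from boron to carbon in the Lewis adduct of a borane and an imine. The step starts from the Lewis adduct of the borane and the imine, and the B-N bond stays; the saddle point and the path are computed here for that adduct alone, in the gas phase.

What has to change? H1-C2 forms, B1-H1 breaks, and C2-N3 drops to a single bond. B1 and C2 are both bonded to N3, so H1 passes between two atoms that share a neighbour. How far has H1 left B1 at the saddle point, and how close to C2 has it come?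

We take our bearings from the starting structure, with B1-H1 measuring 1.23 Å at the reactant end of the path. Moving along the path, we meet 1.87 Å for H1-C2 and 1.27 Å for B1-H1 at the transition state. The other end brings H1-C2 measuring 1.09 Å at the product end of the path.

Next we turn to the bonding. Bond orders are Wiberg bond orders in the IAO basis and charges are IAO charges. How far has each bond come? H1-C2 stands at 13% of its change in bond order at the transition state, and B1-H1 stands at 21% of its change in bond order. On average the two forming and breaking bonds stand at 17% of their change in bond order, with a synchronicity of 0.76 at the transition state. Where between reactant and product does that place the saddle point? Here, the transition state is early, and the path runs in one stage.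

What about the bonds from N3 to C2 and to B1? Here we find a bond order of 1.51 for C2-N3 at the transition state and a bond order of 0.57 for B1-N3. Does H1 travel with a charge on it? The starting structure has a charge of -0.05 e on H1 at the reactant end of the path, and the saddle point has a charge of 0.01 e on H1 at the transition state.

How high is the climb to that saddle point, and where does the step end? What follows is free energy (low modes after Grimme, 1 M) at B3LYP-D3(BJ)/def2-SVP in the gas phase, with each barrier counted from the reactant at its lowest located minimum, wherever nothing else is named. The calculation gives a barrier of 28.9 kcal/mol in free energy (low modes after Grimme, 1 M) above the reactant at its lowest located minimum at B3LYP-D3(BJ)/def2-SVP in the gas phase. At the end of the step stands a reaction energy of -30.9 kcal/mol in free energy (low modes after Grimme, 1 M) between the reactant and the product, each at its lowest located minimum at B3LYP-D3(BJ)/def2-SVP in the gas phase.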